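Notes to self: the bonds to make and break get read off this drawing, `Clc1ccccc1[C:2](c1ccccc1Cl)=[O+:9][O-:4].[OH2:3]>>Clc1ccccc1[C:2](c1ccccc1Cl)([O:9][OH:4])[OH:3]`.

The step drawn here, read from left to right, is an addition of the O-H bond of a single water or alcohol molecule across a carbonyl oxide, computed in the gas phase.

New on the product side are C2-O3 and O4-H3; gone from it is O3-H3. C2-O9 is drawn double on the left and drops to a single bond on the right, and it counts as neither formed nor broken.

The left side has two molecules. One is the carbonyl oxide `[O-:4][O+:9]=[C:2](c1ccccc1Cl)c1ccccc1Cl`. Its C2 carries a double bond to O9, O9 has a formal plus charge, and O4 is the terminal oxygen, with a formal minus charge. Two identical aryl groups sit on C2, each a phenyl ring with a chlorine on the ring carbon next to the one bonded to C2. The other molecule is water, `[OH2:3]`, whose oxygen is O3; H3 is one of its two hydrogens.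

The right side is the single molecule `[OH:4][O:9][C:2]([OH:3])(c1ccccc1Cl)c1ccccc1Cl`, with no formal charge on any atom as drawn. O3 is now a hydroxyl oxygen on C2. O4 carries the former H3, and with O9 it makes up a hydroperoxy group on C2. C2 has three bonded neighbours on the left and four on the right. The formal charges on O9 and O4 are gone from the drawing.

Throughout this class two molecules become one; the two reaction energies told here are taken between the separate, relaxed molecules of the two sides, as the product side's energy less the reactant side's; geometries, harmonic frequencies and energies are all computed at B3LYP-D3(BJ)/def2-SVP in the gas phase; each species counts as an ideal gas at 1 atm, 298.15 K.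

For this step the calculation gives a reaction energy of -41.1 kcal/mol in electronic energy and of -26.6 kcal/mol in free energy: its correction is +14.5 kcal/mol.

By itself the entropy term is +11.8 kcal/mol: of two molecules' translation and rotation only one molecule's is left in the product; the rest of the correction, +2.7 kcal/mol, is zero-point energy and thermal enthalpy.

Across all classes, over 22,021 computed steps in which two molecules become one (none larger than 28 non-hydrogen atoms), the correction has a median of +18.1 kcal/mol, and four in five lie between +16.1 kcal/mol and +19.7 kcal/mol; for a step whose class is not counted, that gives: electronic reaction energy plus 18.1 kcal/mol, margin 2.0 kcal/mol. The margin is too narrow for some kinds of joining, though, whose correction is only about 15 kcal/mol.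

Counting this class alone, 95 steps give a median correction of +15.4 kcal/mol, four in five between +13.6 kcal/mol and +16.6 kcal/mol; this step lies inside that range.

For a further step of the class: add 15.4 kcal/mol to its electronic reaction energy to obtain the one in free energy; margin 1.8 kcal/mol (how far that range reaches from its median); the two margins come from how far the corrections scatter; the error of the level itself is in neither.

Worked on this step, the rule by the count of molecules gives -23.0 kcal/mol; computed: -26.6 kcal/mol; 3.6 kcal/mol apart, outside the count's margin of 2.0 kcal/mol.

By the class's median, -41.1 kcal/mol plus 15.4 kcal/mol, the estimate for this step is -25.7 kcal/mol: a gap of 0.9 kcal/mol to the computed -26.6 kcal/mol, inside the class's margin of 1.8 kcal/mol; here the class's rule comes nearer.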